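I start with the drawing. The acetyl member reads `CC(=O)/[CH:2]=[N+:9](\C)[CH2-:6].CO[CH:5]=[CH2:4]>>CO[C@@H:5]1[C@H:2](C(C)=O)[N:9](C)[CH2:6][CH2:4]1`. C2 carries the acetyl group, and C2 is an atom that gains a bond. The carbonyl carbon of that group sits next to C2 and gains none. In the methyl member the dipole is `[CH2-:6]/[N+:9](C)=[CH:2]/C`, with a methyl group on C2 in that place. The rest stays: a methyl group on N9 and a bare methylene end at C6. The alkene in both is `[CH2:4]=[CH:5]OC`, with methoxy on C5 and a bare end at C4. Two bonds form, C2-C5 and C6-C4. The product `CO[C@H:5]1[CH2:4][CH2:6][N:9](C)[C@H:2]1C(C)=O` has a five-membered ring that holds N9. One group on a reacting atom is what varies. That is my starting point.

What would one expect from that? The forecaster reasoned that a methyl group would make an electron-rich dipole richer still. It reasoned that the orbital gap to the enol ether should then be wide. The forecaster thought the acetyl carbonyl would pull density away from C2. It expected that pull to lower the empty frontier orbital of the dipole. That should open a good interaction with the high occupied orbital of the enol ether. The forecaster concluded that the acetyl member would have the lower barrier, and it guessed a definite gap between the two.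

Unless something else is named, an energy here is an electronic energy at ωB97M-V/def2-TZVP on geometries from B3LYP-D3(BJ)/def2-SVP in the gas phase and a barrier is counted from the separated molecules. On the direction: the blind forecast that the acetyl member would have the lower barrier does not hold: the barrier in electronic energy above the separated molecules at ωB97M-V/def2-TZVP//B3LYP-D3(BJ)/def2-SVP in the gas phase for the acetyl member, 7.3 kcal/mol, is higher than that for the methyl member, 1.1 kcal/mol. The blind forecast of 4.0 kcal/mol for the gap by which the acetyl member would lie below the other, both barriers taken in electronic energy above the separated molecules at ωB97M-V/def2-TZVP//B3LYP-D3(BJ)/def2-SVP in the gas phase, came out 10.2 kcal/mol too large. In the calculation, the barrier in electronic energy above the separated molecules at ωB97M-V/def2-TZVP//B3LYP-D3(BJ)/def2-SVP in the gas phase of the methyl member lies 6.2 kcal/mol below that of the acetyl member.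

Next I look at each transition state. Charges are IAO charges and bond orders are Wiberg bond orders in the IAO basis, at B3LYP-D3(BJ)/def2-SVP. The group sits on C2. The bond to ask about is C2-C5, with C6-C4 at the other end of the dipole. At the transition state of the acetyl member, C6-C4 is further along than C2-C5. At the transition state of the methyl member, C6-C4 and C2-C5 are about equally far along.

How evenly do the two bonds change? The synchronicity at the transition state of the acetyl member, 0.72, is smaller than that at the transition state of the methyl member, 0.96. How far have they come? The mean share of their change in bond order that the two forming bonds have made at the transition state of the methyl member, 22%, is smaller than that at the transition state of the acetyl member, 32%. I note the place on the path as well: the transition state is early in both members. Where does the step end? The reaction energy in electronic energy between the separate, relaxed molecules of the two sides at ωB97M-V/def2-TZVP//B3LYP-D3(BJ)/def2-SVP in the gas phase for the methyl member, -73.7 kcal/mol, is lower than that for the acetyl member, -57.4 kcal/mol.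

Now the charges, atom by atom, beginning on the carbon that bears the group. The charge on C2 at the transition state of the acetyl member, -0.21 e, is more negative than that at the transition state of the methyl member, -0.12 e. On C5, the charge on C5 at the transition state of the acetyl member, 0.06 e, is more positive than that at the transition state of the methyl member, 0.01 e. At C4, the charge on C4 at the transition state of the acetyl member, -0.35 e, and that at the transition state of the methyl member, -0.35 e, are about the same. That leaves the methylene end of the dipole: the charge on C6 at the transition state of the methyl member, -0.31 e, is more negative than that at the transition state of the acetyl member, -0.18 e.

Does the charge on C6 go along with the barrier here?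

In this pair the lower barrier in electronic energy above the separated molecules at ωB97M-V/def2-TZVP//B3LYP-D3(BJ)/def2-SVP in the gas phase goes with the more negative charge on C6 at the transition state.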